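Two cycloadditions share one dipole, the cyclic nitrone `C[C:3]1=[N+:2]([O-:8])CCC1`. In it C3 carries a methyl group and lies in a five-membered ring with N2, while O8 sits on N2. The alkene `C/[CH:7]=[CH:1]/C(F)(F)F` has a trifluoromethyl group on C1 and a methyl group on C7. The alkene of the second reaction, `C/[CH:7]=[CH:1]/OC`, has a methoxy group on C1 and the same methyl group on C7. For the trifluoromethyl member the reaction as drawn is `C[C:3]1=[N+:2]([O-:8])CCC1.C/[CH:7]=[CH:1]/C(F)(F)F>>C[C@@:3]12CCC[N:2]1[O:8][C@H:7](C)[C@H:1]2C(F)(F)F`. Two bonds form, C3-C1 and O8-C7, and a new ring closes through C3, N2, O8, C7 and C1. C3-N2 and C1-C7 each drop to a single bond. The varied group thus stands on C1, an atom that gains a bond.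

From these structures the methoxy alkene would be electron-rich, and the forecaster reasoned that such a partner should want the nitrone oxygen on the carbon bearing the donor. The forecaster concluded that O8 closing on C7 would leave the methoxy member electronically mismatched. The trifluoromethyl alkene should be electron-poor, and the forecaster reasoned that the nitrone would then donate through C3 toward the carbon bearing that group, in the electronically preferred sense, but probably mistook the donating end, which in a nitrone is normally the oxygen, here O8 closing on C7. The forecaster expected some penalty at the newly quaternary C3 of the trifluoromethyl member. The forecaster concluded that the trifluoromethyl member would have the lower barrier, and it judged that the margin would be moderate.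

Unless something else is named, barriers are counted from the separated molecules and given in electronic energy, in the gas phase, at ωB97M-V/def2-TZVP//B3LYP-D3(BJ)/def2-SVP. Each member's transition state is the endo one; the exo paths are not compared here. Endo and exo go by the alkene's methyl group here, and not by its trifluoromethyl or ether group. The blind forecast that the trifluoromethyl member would have the lower barrier holds: the barrier in electronic energy above the separated molecules at ωB97M-V/def2-TZVP//B3LYP-D3(BJ)/def2-SVP in the gas phase for the methoxy member, 24.1 kcal/mol, is higher than that for the trifluoromethyl member, 13.8 kcal/mol. The barrier in electronic energy above the separated molecules at ωB97M-V/def2-TZVP//B3LYP-D3(BJ)/def2-SVP in the gas phase of the trifluoromethyl member lies 10.3 kcal/mol below that of the methoxy member. As for the size of that difference, the blind forecast of 3.0 kcal/mol for the gap by which the trifluoromethyl member would lie below the other, both barriers taken in electronic energy above the separated molecules at ωB97M-V/def2-TZVP//B3LYP-D3(BJ)/def2-SVP in the gas phase, came out 7.3 kcal/mol too small.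

The varied group stands on C1. The bond to ask about next is C3-C1. The bond orders are of Wiberg's kind, in the IAO basis, at B3LYP-D3(BJ)/def2-SVP. C3-C1 at the transition state of the methoxy member, 2.15 Å, is shorter than that bond at the transition state of the trifluoromethyl member, 2.25 Å. The share of its change in bond order that C3-C1 has made at the transition state of the methoxy member, 46%, is larger than that at the transition state of the trifluoromethyl member, 38%.

The other new bond closes the ring at the methyl-bearing carbon. The two members are about the same in the O8-C7 distance and the share of its change in bond order that O8-C7 has made, all at the transition state. The transition state is central in both members.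

Where does each step end once the new ring has closed? The reaction energy in electronic energy between the separate, relaxed molecules of the two sides at ωB97M-V/def2-TZVP//B3LYP-D3(BJ)/def2-SVP in the gas phase for the methoxy member, -26.9 kcal/mol, is higher than that for the trifluoromethyl member, -29.4 kcal/mol.

Does the C3-C1 distance at the transition state go along with the barrier in this pair?

In this pair the lower barrier in electronic energy above the separated molecules at ωB97M-V/def2-TZVP//B3LYP-D3(BJ)/def2-SVP in the gas phase goes with the longer C3-C1 distance at the transition state.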